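In `C[C:5]#[N+:2][N-:1][C:9](c1ccc([N+](=O)[O-])cc1)=[O:3]>>C[c:5]1[n:2][n:1][c:9](-c2ccc([N+](=O)[O-])cc2)[o:3]1`, the one bond that has to be made is C5-O3, and no bond has to break outright. What else changes runs along the chain between those two atoms. C9-O3 drops to a single bond, N1-C9 gains double-bond character, and C5-N2, drawn triple on the left, ends up inside the ring on the right.

A methyl group sits on C5 and a nitrophenyl ring on C9. The new ring of the product has five members. As drawn, from left to right, this step is a ring closure of an N-acyl nitrile imine to a 1,3,4-oxadiazole.

What does the path look like between these two drawings? To follow the bonds, note that by bond order is meant the Wiberg bond order in the IAO basis, by charge the IAO charge, at B3LYP-D3(BJ)/def2-SVP. How close do C5 and O3 stand at the saddle point? The optimised structure has C5-O3 measuring 2.30 Å at the transition state, set against C5-O3 measuring 1.36 Å at the product end of the path.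

How far has the new bond come at that point? C5-O3 stands at 16% of its change in bond order at the transition state. In numbers, the saddle point holds C5-O3 with a bond order of 0.22.

And the rest of the chain? Here the calculation has C9-O3 with a bond order of 1.59, N1-C9 with a bond order of 1.24 and C5-N2 with a bond order of 2.27.

Has charge moved on the two atoms that are closing the ring? C5 carries a charge of 0.12 e on C5 at the reactant end of the path and a charge of 0.20 e on C5 at the transition state. O3 carries a charge of -0.48 e on O3 at the reactant end of the path and a charge of -0.47 e on O3 at the transition state.

Where between reactant and product does this structure lie, and is there any stop on the way? This is an early transition state, and the path runs in one stage.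

How high is the climb? Here barriers are counted from the reactant at its lowest located minimum; unless something else is named they are given in electronic energy, in the gas phase, at ωB97M-V/def2-TZVP//B3LYP-D3(BJ)/def2-SVP. The closure of the ring needs a barrier of 5.3 kcal/mol in electronic energy above the reactant at its lowest located minimum at ωB97M-V/def2-TZVP//B3LYP-D3(BJ)/def2-SVP in the gas phase.

Does a surrounding continuum change that picture? Going from the gas phase to the SMD (solvation model based on density) continuum model of acetonitrile at B3LYP-D3(BJ)/def2-SVP, in electronic energy, raises the barrier, counted from the reactant at its lowest located minimum, by 1.6 kcal/mol.

Where does the step end? The calculation closes the account with a reaction energy in electronic energy between the separate, relaxed molecules of the two sides at ωB97M-V/def2-TZVP//B3LYP-D3(BJ)/def2-SVP in the gas phase that comes to -38.8 kcal/mol.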